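Student: If a paper quotes one barrier for this cyano shift, how much does that number depend on the level it was worked out at?

Tutor: Let us start with the molecule, `C=[C:9]([C:5]#N)/[C:7](N)=[N:2]/C`, and see what sits around the reacting atoms. C9 carries a terminal methylene group through a double bond, the cyano group through C5, and the amidine carbon C7. C7 in turn bears an amino group and is doubly bonded to N2, and N2 holds a methyl group. In the product, `C=[C:9]=[C:7](N)[N:2](C)[C:5]#N`, the cyano group stands on N2, and C9 is the middle carbon of an allene.

Reading the two drawings side by side tells us which bonds have to change. The bond C9-C5 breaks. The bond N2-C5 forms. The bond C7-C9 rises to a double bond, and C7-N2 drops to a single bond. The cyano carbon travels from one end of the C9, C7, N2 chain to the other, so at the saddle point the reacting atoms C5, C9, C7 and N2 form a ring of four atoms.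

How high is the climb to that saddle point, and how does the answer move when the level changes? Before any energy we need a convention: what follows is electronic energy at B3LYP-D3(BJ)/def2-SVP in the gas phase wherever nothing else is named, with each barrier counted from the minimum at the reactant end of the path. The saddle point and the minima on both sides of it were optimised there, and every other level is a single point on those geometries.

For the geometry's own level the calculation gives a barrier in electronic energy above the minimum at the reactant end of the path at B3LYP-D3(BJ)/def2-SVP in the gas phase that comes to 60.4 kcal/mol. Across the step it gives a 29.9 kcal/mol reaction energy in electronic energy between the minima at the two ends of the path at B3LYP-D3(BJ)/def2-SVP in the gas phase.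

Now take away the dispersion correction and keep the basis set. The calculation then gives a barrier in electronic energy above the minimum at the reactant end of the path at B3LYP/def2-SVP//B3LYP-D3(BJ)/def2-SVP in the gas phase that comes to 60.3 kcal/mol. Set against the starting value, going from B3LYP-D3(BJ)/def2-SVP to B3LYP/def2-SVP//B3LYP-D3(BJ)/def2-SVP, in electronic energy in the gas phase, moves the barrier, counted from the minimum at the reactant end of the path, by 0.1 kcal/mol, which counts as about the same.

Next come the two levels with the triple-zeta basis set. For one of them the calculation gives a barrier in electronic energy above the minimum at the reactant end of the path at M06-2X/def2-TZVP//B3LYP-D3(BJ)/def2-SVP in the gas phase that comes to 65.6 kcal/mol, and going from B3LYP-D3(BJ)/def2-SVP to M06-2X/def2-TZVP//B3LYP-D3(BJ)/def2-SVP, in electronic energy in the gas phase, raises the barrier, counted from the minimum at the reactant end of the path, by 5.1 kcal/mol. Its value for the whole step is a 29.9 kcal/mol reaction energy in electronic energy between the minima at the two ends of the path at M06-2X/def2-TZVP//B3LYP-D3(BJ)/def2-SVP in the gas phase.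

For the other the calculation gives a barrier in electronic energy above the minimum at the reactant end of the path at ωB97M-V/def2-TZVP//B3LYP-D3(BJ)/def2-SVP in the gas phase that comes to 65.4 kcal/mol, along with a 31.4 kcal/mol reaction energy in electronic energy between the minima at the two ends of the path at ωB97M-V/def2-TZVP//B3LYP-D3(BJ)/def2-SVP in the gas phase. As for the shift, going from B3LYP-D3(BJ)/def2-SVP to ωB97M-V/def2-TZVP//B3LYP-D3(BJ)/def2-SVP, in electronic energy in the gas phase, raises the barrier, counted from the minimum at the reactant end of the path, by 4.9 kcal/mol.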